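Let us put on the board what the forecaster could see, and what it could not. It had the two structures, the open chain `C/[C:4]([CH:9]=[CH2:5])=[C:7](/C)N` and the ring `C[C:4]1=[CH:9][CH2:5][C@:7]1(C)N`, the list of bonds that change, and the method. It had no energy, no distance and no bond order from the calculation.

We read the drawing ourselves. The four labelled carbons run C7, C4, C9, C5. C7 carries an amino group and a methyl group, C4 carries a methyl group, C9 has one hydrogen, and C5 is a methylene end. C7-C5 forms, so a ring of four atoms closes. C7-C4 drops to a single bond, C4-C9 rises to a double bond, and C9-C5 drops to a single bond. In the ring, C7 is a saturated carbon that still holds the nitrogen.

Now the forecaster's line of thought. The forecaster reasoned that closing a conjugated chain to a small ring should cost energy. It reasoned that the nitrogen lone pair would conjugate with the open chain and that this conjugation would be lost in the ring. From an energy-costing closure the forecaster inferred that the transition state should lie close to the ring. It expected the two ends to stand nearer than a nonbonded contact but still apart from a finished single bond. On the barrier, the forecaster thought that an amino group on a terminus would assist the new bond when it rotates outward. It weighed that help against the lost conjugation and guessed a barrier somewhat under what it would assign to a plain chain.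

Then we turn to the calculation, geometry before energy. At the saddle point it gives a C7-C5 distance of 2.20 Å at the transition state, and the mode that crosses it has a single imaginary frequency of 458i cm-1. At the other end the ring shows a C7-C5 distance of 1.59 Å at the product end of the path. For the course of the closure, the path runs in one stage.

How far have the bonds gone at the top? A word on definitions: the bond orders are of Wiberg's kind, in the IAO basis and the charges are IAO charges, at B3LYP-D3(BJ)/def2-SVP. The calculation gives C7-C5 with a bond order of 0.49 at the transition state and C7-C4 with a bond order of 1.18. Around the rest of the ring it gives C4-C9 with a bond order of 1.59 and C9-C5 with a bond order of 1.33. In terms of progress, C7-C5 has made 48% of its change in bond order. At the ends of the new bond the calculation puts a charge of 0.16 e on C7 and a charge of -0.36 e on C5.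

Now we need energies, and the convention goes on the board: the level is ωB97M-V/def2-TZVP//B3LYP-D3(BJ)/def2-SVP in the gas phase and the energies are given in electronic energy, unless something else is named; a barrier is counted from the minimum at the reactant end of the path. The calculation gives a reaction energy of 6.9 kcal/mol in electronic energy between the minima at the two ends of the path at ωB97M-V/def2-TZVP//B3LYP-D3(BJ)/def2-SVP in the gas phase. For the height of the saddle point, on this one geometry the barrier in electronic energy above the minimum at the reactant end of the path in the gas phase comes to 37.0 kcal/mol at B3LYP-D3(BJ)/def2-SVP, 39.4 kcal/mol at M06-2X/def2-TZVP and 37.9 kcal/mol at ωB97M-V/def2-TZVP.

That leaves the verdicts, item by item. On the distance: the blind forecast of 2.15 Å for C7-C5 at the transition state came out 0.05 Å too short, which counts as a hit. On the place of the saddle point along the path: the blind forecast that the transition state would be late does not hold: the transition state is central. On the height: the blind forecast of 40.0 kcal/mol for the barrier in electronic energy above the minimum at the reactant end of the path at ωB97M-V/def2-TZVP//B3LYP-D3(BJ)/def2-SVP in the gas phase came out 2.1 kcal/mol too high.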